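Note to self: start with what sits on the reacting atoms in `O=c1o[c:9](-c2ccccc2)[cH:1][cH:8][cH:5]1.Cl[C:4]#[CH:6]>>O=C1O[C@@:9]2(c3ccccc3)[CH:1]=[CH:8][C@@H:5]1[CH:6]=[C:4]2Cl`. On the ring partner, the two carbons that take up new bonds are C9 and C5. C9 carries the phenyl group and is bonded to the ring oxygen. C5 carries a hydrogen and sits next to the carbonyl carbon, the ring atom with the exocyclic oxygen on it. Between them lie C1 and C8, each with one hydrogen and no other group. On the alkyne, C4 carries the chlorine and C6 carries a hydrogen. The pairing as drawn joins the chlorine-bearing carbon to the phenyl-bearing carbon: C4 goes to C9, and C6 goes to C5.

The step drawn here, read from left to right, is a Diels-Alder reaction of a 2-pyrone with an alkyne.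

Now the bonds, atom by atom. The pyrone `O=c1[cH:5][cH:8][cH:1][c:9](-c2ccccc2)o1` is a six-membered ring of five carbons and one oxygen, and the alkyne `[CH:6]#[C:4]Cl` has two carbons, one chlorine and one hydrogen. C5-C6 forms and C9-C4 forms, so two new carbon-carbon bonds join the partners. Inside the old ring, C8-C1 rises to a double bond. C1-C9 drops to a single bond, and so does C5-C8. Nothing breaks in this step: the ring oxygen stays on C9, and the carbonyl carbon stays on C5. C6-C4, a triple bond in the alkyne, ends up as a double bond in the product `O=C1O[C@@:9]2(c3ccccc3)[CH:1]=[CH:8][C@@H:5]1[CH:6]=[C:4]2Cl`, with the chlorine still on C4. The hydrogens on C1, C8, C5 and C6 all stay where they are.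

Reading the product: C9 and C5 are the bridgeheads, joined by three two-atom bridges. One bridge is C1 and C8 with their double bond, one is C4 and C6 with theirs, and one is the ring oxygen with the carbonyl carbon. C9 now has four neighbours and no hydrogen: the phenyl group, the ring oxygen, C1 and C4. C5 has the carbonyl carbon, C8, C6 and its hydrogen. The chlorine sits on C4, directly attached to the bridgehead C9.

At B3LYP-D3(BJ)/def2-SVP in the gas phase: electronic energies, counted from the complex of the two partners; a bond's progress is the share made of its change in Wiberg bond order between the path's two ends. 25.3 kcal/mol up to the saddle point, -30.6 kcal/mol from end to end of the path. The saddle point has C5-C6 at 2.14 Å (bond order 0.37) and C9-C4 at 2.40 Å (bond order 0.25). The 157 steps of its class, computed alike, have a median of 33% for how far the two forming bonds have come at the saddle point, and eight of ten lie between 31% and 35%; here it is 32% on the mean: this step lies at the lower edge of that span, within a point of its end. Up to a reaction energy of -31.9 kcal/mol, their median, these steps make up the more downhill half, with saddle points at a median of 32%; the other half at 34%: in this class the bonds have come less far at the saddle points of the more downhill steps; this step is of the less downhill half. The 154 classes computed alike, cut in three by their median reaction energies: in the most downhill third (-108.0 kcal/mol to -35.0 kcal/mol) the classes' saddle points lie at a median of 26%, in the middle third at 39%, in the third at the uphill end (-10.0 kcal/mol to +38.3 kcal/mol) at 51%; this step's class, at -31.9 kcal/mol, is of the middle third; for related steps textbooks know this direction, the more downhill the earlier the saddle point, as the Hammond postulate. Eight of ten or more of the steps of this step's class keep within 2 points of its median; allow for as much on a next step of the class; less far the more downhill that next step is.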